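`c1ccc(cc1)-c1ccc(cc1)C(N(c1ccc(c([c:1]1)OC)C(=O)NC1CCN(Cc2ccccc2)CC1)C[CH:5]=[CH2:9])=O`

How close does the radical carbon C1 have to get to C9 in the transition structure, and what does the ring closure cost?

Here is the step as drawn: `c1ccc(cc1)-c1ccc(cc1)C(N(c1ccc(c([c:1]1)OC)C(=O)NC1CCN(Cc2ccccc2)CC1)C[CH:5]=[CH2:9])=O>>C(c1c(OC)[c:1]2c(N(C[CH:5][CH2:9]2)C(c2ccc(-c3ccccc3)cc2)=O)cc1)(NC1CCN(Cc2ccccc2)CC1)=O`

The change drawn is an attack of an aryl radical on an allyl group that makes a six-membered ring.

Start with the drawing, as with any scheme. C1 is the benzene ring carbon that carries the unpaired electron in the reactant. One neighbour of C1 bears the methoxy group, and the other bears the amide nitrogen. That nitrogen also carries the biphenyl carbonyl group and the allyl group. In the allyl group, C5 is the inner alkene carbon, joined to the methylene on nitrogen, and C9 is the terminal carbon.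

Now the bond changes. C9-C1 forms, and it is the one new bond in the drawing. Nothing breaks. C9-C5 becomes a single bond, and in the product the unpaired electron is drawn on C5, inside the new ring.

That leaves two questions about the geometry. How long is the forming bond at the transition state, and has the alkene bond stretched there?

The calculation yields a C9-C1 separation of 2.28 Å at the transition state, beside C9-C5 at 1.35 Å at the saddle point. For comparison, the optimised structures on either side give C9-C5 measuring 1.32 Å at the start of the path and a C9-C5 distance of 1.49 Å in the path's last minimum. The new ring bond comes out with C9-C1 at 1.51 Å at the product end of the path.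

Next come the energies: how high is the climb, and where does the step land? For these numbers, the zero is the reactant-side minimum, with gas-phase electronic energy. Both geometries and energies rest on OrbMol v2, which is a neural network potential.

The ring closure has an 8.1 kcal/mol barrier. For the whole step, the computation yields a reaction energy of -37.4 kcal/mol, from one end of the path to the other. The barrier is that of one initial conformer. The potential was fitted to ωB97M-V/def2-TZVPD.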